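Exam question: trace the reaction `[CH:5]#[N+:7][S-:4].COc1ccc(C[C:1]#[CH:9])cc1>>COc1ccc(C[c:1]2[s:4][n:7][cH:5][cH:9]2)cc1` along its path from the two partners to the ring, and state the height of its barrier.

Answer: the bonds to be made are C5-C9 and S4-C1, and the drawing has no bond that breaks. C5-C9 forms between the hydrogen-bearing carbon of one partner and the hydrogen-bearing carbon of the other. S4-C1 forms between the sulfur and the inner carbon of the alkyne. In `[CH:5]#[N+:7][S-:4]`, the chain of three heavy atoms runs S4, N7, C5. C5 carries a hydrogen and a triple bond to N7, N7 carries the positive formal charge, and S4 carries the negative one. In `[CH:9]#[C:1]Cc1ccc(OC)cc1`, C9 carries a hydrogen and a triple bond to C1, and C1 carries the methylene group that leads to the para-methoxyphenyl ring. The methoxy group and the benzene ring stand apart from the reacting atoms. In `COc1ccc(C[c:1]2[cH:9][cH:5][n:7][s:4]2)cc1`, C5-N7 and C9-C1 are drawn as bonds of a new ring, and C1 is bonded to S4, to C9 and to the methylene group. That new ring is five-membered, with one sulfur, one nitrogen and three carbons, and the molecule carries no formal charges.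

The step drawn here, read from left to right, is a 1,3-dipolar cycloaddition of a nitrile sulfide to an alkyne. The path has a single stage. The setting, unless another is named: electronic energy, B3LYP-D3(BJ)/def2-SVP, the gas phase, with a barrier measured from the complex of the two partners. The bond orders are of Wiberg's kind, in the IAO basis.

How high is the barrier? The transition state of this path stands at a barrier of 16.2 kcal/mol in electronic energy above the complex of the two partners at B3LYP-D3(BJ)/def2-SVP in the gas phase. Beside it stands a barrier of 19.4 kcal/mol in electronic energy above the complex of the two partners at ωB97M-V/def2-TZVP//B3LYP-D3(BJ)/def2-SVP in the gas phase.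

Where does the transition state lie? 17% of the stretch of the path in which the bonds change lies before the transition state.

How far along in bond order are the forming bonds at that point? At the transition state the two forming bonds stand, on average, at 17% of their change in bond order; under 40% counts as early and over 60% as late, so it is early; the per cent of the stretch measures something else, the place on the way.

The atoms to watch along the path are the pairs C5 with C9 and S4 with C1. In the calculation, once 25% of the stretch of the path in which the bonds change lies behind, the electronic energy at B3LYP-D3(BJ)/def2-SVP in the gas phase has come to 15.0 kcal/mol above the complex of the two partners; C5-C9 measures 2.14 Å (bond order 0.37), S4-C1 measures 2.86 Å (0.26).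

Keep the eye on C5-C9 and S4-C1.

Once 98% of that stretch lies behind, the energy has come to -68.2 kcal/mol; C5-C9 measures 1.44 Å (bond order 1.22), S4-C1 measures 1.89 Å (1.09). At 98% of that stretch the path is not yet at its end: the energy there lies 6.7 kcal/mol above the minimum at the product end of the path. The step comes with a reaction energy of -74.9 kcal/mol in electronic energy between the minima at the two ends of the path at B3LYP-D3(BJ)/def2-SVP in the gas phase.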